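Here is the step, and you begin with the groups on the reacting atoms: `C=C/[CH:1]=[CH:7]\[CH:6]=[CH:4]/[CH2:2]C1CCC1>>C=C[CH2:1]/[CH:7]=[CH:6]\[CH:4]=[CH:2]\C1CCC1`. What sits where on the left? C2 is a methylene carbon that carries the cyclobutyl ring, and H2 is one of its two hydrogens. At the other end of the chain, C1 carries a vinyl group. Walk from C2 along the chain and you pass C4, C6 and C7 on the way to C1. C4-C6 and C7-C1 are drawn double, and C6-C7 is drawn single.

Now look at the right-hand side. Which carbon holds H2 there? C1 does, next to its vinyl group, and C2 keeps the cyclobutyl ring. That tells you what has to change. H2-C2 breaks and H2-C1 forms. C2-C4 rises to a double bond, and so does C6-C7. C4-C6 and C7-C1 each drop to a single bond.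

As drawn, from left to right, this step is a [1,5]-sigmatropic hydrogen shift.

How high is the barrier for this step? From which point do you count it, and with which method? You have to fix a convention before you quote any energy: energies are given in electronic energy at ωB97M-V/def2-TZVP//B3LYP-D3(BJ)/def2-SVP in the gas phase and a barrier is counted from the reactant at its lowest located minimum, unless something else is named. How high, then? The climb comes out as a barrier of 41.9 kcal/mol above the reactant at its lowest located minimum, in electronic energy at ωB97M-V/def2-TZVP//B3LYP-D3(BJ)/def2-SVP in the gas phase.

Where else can the count start? The path itself has a minimum at its reactant end, and that minimum is a starting point of its own. Place your zero there and the same saddle point carries a barrier of 36.1 kcal/mol above the minimum at the reactant end of the path, in electronic energy at ωB97M-V/def2-TZVP//B3LYP-D3(BJ)/def2-SVP in the gas phase.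

Next, keep the geometries and change the method. What does each one give? The barrier in electronic energy above the reactant at its lowest located minimum in the gas phase, always with the saddle point and the minima on both sides as optimised at B3LYP-D3(BJ)/def2-SVP, comes to 39.7 kcal/mol at B3LYP-D3(BJ)/def2-SVP, 40.8 kcal/mol at B3LYP-D3(BJ)/6-31G(d), 42.5 kcal/mol at M06-2X/def2-TZVP, 41.7 kcal/mol at ωB97X-D/6-311+G(d,p) and 41.9 kcal/mol at ωB97M-V/def2-TZVP. Now set them one at a time against the method that produced the geometries. With B3LYP-D3(BJ)/def2-SVP as the reference, B3LYP-D3(BJ)/6-31G(d)//B3LYP-D3(BJ)/def2-SVP gives a barrier, counted from the reactant at its lowest located minimum, that is 1.1 kcal/mol higher, in electronic energy in the gas phase. Take the next one: with B3LYP-D3(BJ)/def2-SVP as the reference, M06-2X/def2-TZVP//B3LYP-D3(BJ)/def2-SVP gives a barrier, counted from the reactant at its lowest located minimum, that is 2.8 kcal/mol higher, in electronic energy in the gas phase. And the third: with B3LYP-D3(BJ)/def2-SVP as the reference, ωB97X-D/6-311+G(d,p)//B3LYP-D3(BJ)/def2-SVP gives a barrier, counted from the reactant at its lowest located minimum, that is 2.0 kcal/mol higher, in electronic energy in the gas phase.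

What happens when you surround the molecule with a continuum? Start with the polar case: the barrier, counted from the reactant at its lowest located minimum, moves by 0.8 kcal/mol on the way from the gas phase into a conductor-like polarizable continuum model of acetonitrile, at B3LYP-D3(BJ)/def2-SVP, in electronic energy: the two values count as about the same. Swap the model and the barrier, counted from the reactant at its lowest located minimum, moves by 0.8 kcal/mol on the way from the gas phase into the SMD (solvation model based on density) continuum model of acetonitrile, at B3LYP-D3(BJ)/def2-SVP, in electronic energy: the two values count as about the same. Turn to the other liquid, and the barrier, counted from the reactant at its lowest located minimum, moves by 0.5 kcal/mol on the way from the gas phase into a conductor-like polarizable continuum model of toluene, at B3LYP-D3(BJ)/def2-SVP, in electronic energy: the two values count as about the same. With its second model, the barrier, counted from the reactant at its lowest located minimum, moves by 0.3 kcal/mol on the way from the gas phase into the SMD (solvation model based on density) continuum model of toluene, at B3LYP-D3(BJ)/def2-SVP, in electronic energy: the two values count as about the same.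

Where does the step lead?

The path has a reaction energy of -0.3 kcal/mol between the minima at the two ends of the path, in electronic energy at B3LYP-D3(BJ)/def2-SVP in the gas phase.

The path also has a reaction energy of -1.9 kcal/mol between the minima at the two ends of the path, in electronic energy at ωB97M-V/def2-TZVP//B3LYP-D3(BJ)/def2-SVP in the gas phase.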